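In `CCC/[CH:1]=[S+:7]/[O-:9].FC(F)(F)[C:5]#[C:4]C(F)(F)F>>CCC[C@@H:1]1[S:7][O:9][C:4](C(F)(F)F)=[C:5]1C(F)(F)F`, C1-C5 has to form and O9-C4 has to form. C1-S7 drops to a single bond and C5-C4 drops to a double bond. Nothing between these atoms has to break outright: S7 keeps both of its neighbours, C1 and O9. Read the three-atom partner along its chain. C1 carries a hydrogen and a propyl group and is joined by a double bond to S7, and S7 carries O9. As drawn, S7 bears a formal plus charge and O9 a formal minus charge. The two ends of this chain are C1 and O9, and these are the atoms that take on new neighbours. The other partner offers two atoms, C4 and C5, joined by a triple bond, and each carries a trifluoromethyl group. The two alkyne carbons are alike as drawn, so the labels merely record that C5 is the one joined to C1 in the product. Three atoms from one partner and two from the other make a five-membered ring in the product, running C1, S7, O9, C4, C5 and back to C1. Both formal charges are gone from that drawing: S7 stands neutral between C1 and O9, and O9 stands neutral between S7 and C4. C4 and C5 are linked by a double bond inside the ring, each with its trifluoromethyl group. C1 is a stereocentre in the product, bearing hydrogen, the propyl chain, S7 and C5, and the drawing gives one configuration.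

At the saddle point of this step the reacting atoms form a ring of five atoms. What does it cost to reach that arrangement? Each number in a solvent rests on single points at the gas-phase geometries, in electronic energy at B3LYP-D3(BJ)/def2-SVP, and is set against the gas phase; the barrier is counted from the complex of the two partners; up to 0.5 kcal/mol counts as about the same. For this step the calculation gives a barrier of 11.2 kcal/mol in the gas phase. The conductor-like model raises the barrier by 0.2 kcal/mol in acetonitrile and raises it by 0.1 kcal/mol in toluene: both count as about the same as in the gas phase. SMD lowers the barrier by 0.1 kcal/mol in acetonitrile and leaves it unchanged to the tenth of a kcal/mol in toluene: both count as about the same as in the gas phase. Which of the two continuum models is used, the conductor-like one or SMD, moves the barrier by no more than 0.5 kcal/mol for either solvent. The charges are IAO charges. The labelled atoms are, as drawn, C1 with its propyl group, S7, O9 and the two alkyne carbons C4 and C5: at them C1-C5 forms, O9-C4 forms, C1-S7 drops to a single bond and C5-C4 drops to a double bond, while S7-O9 is drawn single on both sides of the arrow. At the transition state the labelled atoms bear 0.32 e less charge, signs aside, than at the reactant end of the path. Of every 100 steps computed alike whose labelled atoms bear over 0.10 e less charge, signs aside, at the transition state, acetonitrile in the conductor-like model lowers the barrier in 31, leaves it about the same in 36 and raises it in 33: this step is one of the 36 with about the same barrier; in SMD acetonitrile leaves this step's barrier about the same.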